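`CCOc1cc[c:9]([N:4]=[N+:1]=[N-:7])[n:8]c1>>CCOc1cc[c:9]2[n:4][n:1][n:7][n:8]2c1`

`c1coc(-c2cc[c:9]([N:4]=[N+:1]=[N-:7])[n:8]c2)n1>>c1coc(-c2cc[c:9]3[n:4][n:1][n:7][n:8]3c2)n1`

The pair shown is made of two reactions of a single class: each time, from left to right as drawn, an azide-tetrazole ring closure.

Same core in the ethoxy member and the oxazol-2-yl member: the left-hand side is a pyridine ring with an azide group on C9, the ring carbon bonded to the ring nitrogen N8. The azide chain runs N4, N1, N7, with N4 on C9, a formal plus charge on N1 and a formal minus charge on N7. The right-hand side is a fused bicycle without formal charges, in which a five-membered tetrazole ring of C9, N4, N1, N7 and N8 shares C9 and N8 with the six-membered ring. The new bond is N8-N7, and it closes that ring. No bond is drawn as gone. C9-N4, single on the left, gains double-bond character in the new ring.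

The one changed group stands on the ring carbon across from C9. The ethoxy member has its ethoxy group there, attached through oxygen; the oxazol-2-yl member has an oxazole ring there, attached through the carbon between that ring's oxygen and nitrogen. On both sides of both reactions, one ring carbon separates this position from N8, and two separate it from C9.

Lower means further towards the negative; at 1.0 kcal/mol or less apart, two reaction energies are too close to call; a reaction energy is, for both members, the difference between the reactant and the product, each at its lowest located minimum, left-hand side subtracted from right-hand side; the reaction energies compared are electronic ones, for the gas phase; structures are not part of the comparison: reactants and products are those optimised at B3LYP-D3(BJ)/def2-SVP for both levels.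

The ethoxy member has a reaction energy of 0.8 kcal/mol at B3LYP-D3(BJ)/def2-SVP, the oxazol-2-yl member one of 2.1 kcal/mol: the ethoxy member is lower in reaction energy by 1.3 kcal/mol.

For the reaction energy at B3LYP-D3(BJ)/def2-TZVP the calculation returns 0.8 kcal/mol for the ethoxy member and 2.2 kcal/mol for the oxazol-2-yl member, so that the ethoxy member lies 1.4 kcal/mol lower.

On paper, the oxazol-2-yl member's reaction forwards and the ethoxy member's backwards add up to an exchange, whose energy is the oxazol-2-yl member's reaction energy less the ethoxy member's.

On going from B3LYP-D3(BJ)/def2-SVP to B3LYP-D3(BJ)/def2-TZVP the reaction energy of the ethoxy member shifts by 0.0 kcal/mol, the one of the oxazol-2-yl member by +0.1 kcal/mol; that takes the difference from +1.3 kcal/mol to +1.4 kcal/mol: a change of 0.1 kcal/mol.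

Within the class (447 counted pairs from 391 reactions), a pair's difference changes by a median of 0.1 kcal/mol, against 0.1 kcal/mol for a reaction energy alone, both as sizes; in eight pairs out of ten the change is 0.3 kcal/mol or less; a lower member can be named at B3LYP-D3(BJ)/def2-SVP in 162 pairs: at B3LYP-D3(BJ)/def2-TZVP the same member is lower in 153, the other in none, and the call is too close in 9; the pairs counted for the class include this pair.

In the case of one more pair from this class, the difference at B3LYP-D3(BJ)/def2-TZVP can be put equal to the one at B3LYP-D3(BJ)/def2-SVP, a rule that is off by 0.3 kcal/mol or less eight times out of ten; the ranking is kept in 153 of 162 ranked pairs; for a single reaction energy the median shift, 0.1 kcal/mol, is not above the 0.1 kcal/mol by which a difference changes; the counts compare one setting with the other and give no verdict on either level.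

Held against that rule, this pair's difference changes by 0.1 kcal/mol, within the rule's 0.3 kcal/mol; at B3LYP-D3(BJ)/def2-SVP as at B3LYP-D3(BJ)/def2-TZVP, the lower reaction energy belongs to the ethoxy member.

How often such an estimate holds was counted on some computed cases of the class; for further cases it may hold less often.

With the geometries unchanged, a better level, ωB97M-V/def2-TZVP, gives reaction energies of -5.4 kcal/mol for the ethoxy member and -3.7 kcal/mol for the oxazol-2-yl member. In electronic energy each step is therefore downhill, not uphill.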